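The reaction as drawn, `CC(=O)[C@@]1(C)C[C@:3]2(C)[N:5]=[N:1][C@H:8]1[N:9]=[N:4]2>>CC(=O)[C@@]1(C)C[C:3](C)=[N:5][N:1]=[CH:8]1.[N:9]#[N:4]`, starts from a bicycle with two bridgehead carbons. C3 carries a methyl group and is bonded to a methylene carbon. C8 carries a hydrogen and is bonded to the ring carbon that has the acetyl group and a second methyl group.

What joins the two bridgeheads? Three bridges of two atoms each: the methylene carbon with the acetyl-bearing carbon, the pair N5 and N1, and the pair N4 and N9. Both nitrogen pairs are drawn with a nitrogen-nitrogen double bond. Any two bridges, with the bridgeheads, make a six-membered ring.

Which bonds have to break? The product side shows N4 and N9 leaving as a nitrogen molecule, `[N:9]#[N:4]`. So C3-N4 breaks and N9-C8 breaks. These are the two bonds lost, and no bond forms between atoms that were apart in the bicycle.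

What becomes of the atoms that stay? C3 is drawn with four single bonds, and with N4 gone it has three neighbours, so C3-N5 rises to a double bond. C8 is in the same position, with hydrogen, a ring carbon and N1 as its neighbours, so C8-N1 rises to a double bond. N1-N5 drops to a single bond. N4-N9 becomes the triple bond of the nitrogen molecule.

What remains of the bicycle? With one bridge gone, a single ring is left: `CC(=O)[C@]1(C)[CH:8]=[N:1][N:5]=[C:3](C)C1`, a six-membered ring of four carbons and two nitrogens. The methyl group stays on C3 and the hydrogen on C8, and the acetyl group keeps all its bonds as drawn.

How high is the barrier to this step?

No structure was relaxed in a solvent: each number there rests on single points at the gas-phase geometries and is set against the gas phase; energies are electronic, at B3LYP-D3(BJ)/def2-SVP, the barrier counted from the minimum at the reactant end of the path; 0.5 kcal/mol or less counts as about the same. The calculation gives a barrier of 9.8 kcal/mol in the gas phase. With the conductor-like model, acetonitrile lowers the barrier by 0.2 kcal/mol; toluene lowers it by 0.1 kcal/mol: both count as about the same as in the gas phase. With SMD, acetonitrile raises the barrier by 0.1 kcal/mol; toluene leaves it unchanged to the tenth of a kcal/mol: both count as about the same as in the gas phase. The conductor-like model and SMD lie within 0.5 kcal/mol of each other in the barrier, for each solvent.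

What of the atoms at which the bonds change?

Charges are IAO charges. The labelled atoms are the bridgehead carbons C3 and C8 and the four nitrogens N1, N4, N5 and N9; at them C3-N4 and N9-C8 break, C3-N5 and C8-N1 rise to double bonds, N1-N5 drops to a single bond and N4-N9 becomes a triple bond. Signs aside, the labelled atoms bear about as much charge at the transition state as at the reactant end of the path. Take 100 steps computed alike whose labelled atoms bear about as much charge, signs aside, at the transition state: acetonitrile in the conductor-like model lowers the barrier in 51 of them, leaves it about the same in 33 and raises it in 16; this step is among the 33 with about the same barrier; in SMD acetonitrile leaves this step's barrier about the same.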